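Groups beside the moving bond come first in these notes, beginning with case A, drawn here: `Cc1c[cH:8][c:3](-[c:7]2[c:2](OCc3ccc(F)cc3F)ccc(Br)[cH:4]2)[n:6]1-[c:1]1ccc(C(=O)N(C)C)cc1`. The bond C3-C7 joins a pyrrole ring to a benzene ring. Next to the axis of case A, C2 bears an ether oxygen, C4 bears a hydrogen, N6 bears an aryl ring and C8 bears a hydrogen. The group joined through N6-C1 of case A turns along with it. Farther out, that aryl ring ends in a dimethyl amide opposite C1, a methyl group sits on the pyrrole carbon beside N6, and bromine sits on the benzene ring opposite C2. From C2 a benzyl chain runs out to a phenyl ring carrying fluorine atoms.

Case B goes on the page next: `N#Cc1cc(S(=O)(=O)Nc2ncns2)ccc1[O:9][c:13]1ccc(Cl)[cH:16][c:12]1-[c:15]1[cH:10]cn[n:14]1C1CNC1`. Here C12-C15 joins a chlorobenzene ring to a pyrazole ring. Next to the axis of case B, C13 bears an ether oxygen, C16 bears a hydrogen, N14 bears a branched alkyl carbon and C10 bears a hydrogen. Farther out, O9 links C13 to a benzonitrile ring that carries a sulfonamide ending in a thiadiazole, and the carbon on N14 belongs to an azetidine ring.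

Case C is the last drawing: `COc1cc[c:19](F)[c:18](-[c:22]2[cH:17]cc(COc3cccc([C@@H](CC(=O)O)C(F)(F)F)c3)c[c:24]2C(C)(C)[CH3:20])[cH:23]1`. Here C22-C18 joins benzene ring to benzene ring, the only such pairing in the set. Of the four atoms beside the axis of case C, C19 bears a fluorine, C23 bears a hydrogen, C24 bears a branched alkyl carbon and C17 bears a hydrogen. The carbon on C24 belongs to a tertiary butyl group, a methoxy group sits opposite C19, and the ring of C22 sends a benzyl ether out to a phenyl ring holding a side chain with a carboxylic acid and a trifluoromethyl group.

How do the barriers rank across these molecules, and what do the ring planes do on the way?

The step, each time, is the passage of two joined aromatic rings through one plane. Barriers are gas-phase electronic energies above the starting form. No DFT was run here: OrbMol v2 is a neural network potential fitted to ωB97M-V/def2-TZVPD data; each barrier comes from one starting conformer only.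

First entry: the calculation gives a 4.6 kcal/mol barrier for case A. The angle between the two ring planes of case A is about 45° at the start, 1° at the saddle point and about 45° at the end. At the saddle point N6 of case A faces C4 and C8 faces C2. The nearest approach on that side of case A is C1···H4 at 2.21 Å. On the drawing, H4 sits on C4 and C1 is the aryl carbon on N6, which tells me which side that contact is on. 0.1 kcal/mol parts the two ends of case A, which count as level.

Next I write down a climb of 13.0 kcal/mol to the saddle point for case B. The angle between the two ring planes of case B is about 55° at the start, 9° at the saddle point and about 70° at the end. Going through the plane brings C13 of case B past C10 and C16 past N14. O9···H10 of case B at 2.33 Å is the closest contact on its side at the saddle point. Reading the labels, O9 hangs from C13 and H10 sits on C10. The step of case B ends 1.5 kcal/mol above where it began.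

The page finishes with a 20.2 kcal/mol barrier for case C. At the start the angle between the two ring planes of case C is about 85°, at the saddle point 1°, at the end about 85°. In the flat form of case C C24 lines up with C23, and C17 with C19. At the saddle point H20···H23 of case C is down to 1.95 Å. Here H20 belongs to a methyl of the group on C24, and H23 sits on C23. Start and end of case C differ by 0.3 kcal/mol and count as level.

Time to line the cases up. Ranked by rising barrier: case A, case B, case C. Now the scope of this list, for my own use later. One saddle point was located for each; other ways were not computed. These are different molecules, so a gap between them need not come from the axis or ring alone.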